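In `C[S:1]C(F)(F)F.C[C:9](=[O:2])[O:5][OH:6]>>C[S@@:1](C(F)(F)F)=[O:6].C[C:9]([OH:2])=[O:5]` the bonds that have to be made are S1-O6 and H6-O2, and the bonds that have to be broken are O6-H6 and O6-O5. The step drawn here, read from left to right, is an oxidation of a sulfide or thiophene at sulfur by a peracid. The sulfide is `C[S:1]C(F)(F)F`. Its sulfur, S1, carries two single bonds to carbon, one to a methyl group and one to a trifluoromethyl group, and it has no bond to oxygen. The three fluorine atoms stand on the carbon attached to S1. The peracid is `C[C:9](=[O:2])[O:5][OH:6]`. Its reacting atoms form an unbranched chain that runs from C9 through O5 and O6 to H6, with O2 as a further oxygen on C9. C9 carries a methyl group, a double bond to O2 and a single bond to O5. O5 is joined to O6 by a single bond, and O6 carries H6, the one hydrogen on oxygen in this molecule. O2 carries no hydrogen. Every labelled atom of the peracid belongs to a bond that changes. In the same step, O5-C9 rises to a double bond and C9-O2 drops to a single bond, as the drawn structures show. New in the sulfur product `C[S@:1](=[O:6])C(F)(F)F` is the S1-O6 bond, drawn as a double bond, and S1 now bears O6 beside its two carbon groups, with a defined configuration in the drawing. New in the second product `C[C:9](=[O:5])[OH:2]` is the H6-O2 bond, and O2 now bears the former H6 as a hydroxyl group on C9. The methyl group on C9 and the two carbon groups on S1 keep their bonds as drawn. B3LYP-D3(BJ)/def2-SVP for energies, geometries and harmonic frequencies alike, ideal gases at 298.15 K and 1 atm each; in this class two molecules meet at the saddle point, and barriers count from the separated molecules. The Gibbs free energy of activation is the electronic barrier plus the changes in zero-point energy and thermal enthalpy, plus the entropy term, which is minus the temperature times the change in entropy. 13.3 kcal/mol in electronic energy, 23.4 kcal/mol in free energy: a correction of +10.1 kcal/mol. The entropy term alone comes to +10.7 kcal/mol: at the saddle point two molecules move as one unit, and free motion has turned into vibration. Four in five of 69 counted reactions of the class show a correction from +9.8 kcal/mol to +11.9 kcal/mol, median +10.5 kcal/mol; here it lies inside that range. For a further reaction of the class: its electronic barrier plus 10.5 kcal/mol, margin 1.4 kcal/mol: enough in at least four of five counted reactions. For this reaction the sum is 23.8 kcal/mol, the computed barrier 23.4 kcal/mol: a gap of 0.4 kcal/mol, inside the margin.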